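`C[c:4]1o[cH:9][c:1](N)[cH:3]1`

The bond to be made is C4-C9, and in the drawn structures that is the only bond that forms; none breaks outright. Around it the double bonds have to be redrawn. C4-C3 drops to a single bond, C1-C3 rises to a double bond, and C1-C9 drops to a single bond.

The starting material is `C[c:4]1[cH:3][c:1](N)[cH:9]o1`, a five-membered ring with one oxygen, a methyl group on C4 and an amino group on C1. C4 and C9 are the two carbons attached to the ring oxygen, so joining them closes a three-membered ring of C4, C9 and that oxygen. The same new bond closes a four-membered ring through C4, C3, C1 and C9. The product `C[C@@:4]12[CH:3]=[C:1](N)[C@@H:9]1O2` is therefore bicyclic, with the two small rings sharing the new bond, and its one remaining double bond lies between C1 and C3, with the amino group still on C1. With the labels in place the step is `C[c:4]1o[cH:9][c:1](N)[cH:3]1>>C[C@:4]12O[C@H:9]1[C:1](N)=[CH:3]2`.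

The saddle point and the minima on both sides of it were optimised at B3LYP-D3(BJ)/def2-SVP, and the other levels are single points on those geometries. That leaves a practical reader with plain questions. How high is the barrier for this ring closure? How far does that number depend on the level named beside it? What does the product cost relative to the starting material?

A word on conventions comes before any energy: unless something else is named, an energy here is an electronic energy at B3LYP-D3(BJ)/def2-SVP in the gas phase, and a barrier is counted from the minimum at the reactant end of the path.

The shift comes ahead of the barriers themselves. With the dispersion correction left off, in electronic energy in the gas phase, the change from B3LYP-D3(BJ)/def2-SVP to B3LYP/def2-SVP//B3LYP-D3(BJ)/def2-SVP moves the barrier, counted from the minimum at the reactant end of the path, by 0.1 kcal/mol, which counts as about the same.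

As for the height of the barrier, on the geometries optimised at B3LYP-D3(BJ)/def2-SVP, the saddle point's and those of the minima on both sides, the barrier in electronic energy above the minimum at the reactant end of the path in the gas phase comes to 92.5 kcal/mol at B3LYP-D3(BJ)/def2-SVP, 92.3 kcal/mol at B3LYP/def2-SVP and 91.5 kcal/mol at M06-2X/def2-TZVP.

The reaction energies are taken in the same order of levels. At the geometry's own level the calculation gives a reaction energy in electronic energy between the minima at the two ends of the path at B3LYP-D3(BJ)/def2-SVP in the gas phase that comes to 61.8 kcal/mol. The next single point has a reaction energy in electronic energy between the minima at the two ends of the path at B3LYP/def2-SVP//B3LYP-D3(BJ)/def2-SVP in the gas phase that comes to 61.4 kcal/mol. The remaining one yields a reaction energy in electronic energy between the minima at the two ends of the path at M06-2X/def2-TZVP//B3LYP-D3(BJ)/def2-SVP in the gas phase that comes to 57.6 kcal/mol.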